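In `C[C@@H:3]1[N:7]=[N:8][CH2:9][CH:2]=[C:4]1Cl` a methyl group sits on C3 and a chlorine on C4, and these two carbons are neighbours in a six-membered ring. C3 also carries one hydrogen, and it is bonded to N7. Next to C4 stands C2, with one hydrogen of its own, and C2 is bonded to C9, a methylene end that is bonded to N8. The two nitrogens, joined by a double bond, close the ring.

As drawn, from left to right, this step is a retro-Diels-Alder loss of dinitrogen from a 3,6-dihydropyridazine to a diene.

Reading the drawing, C3-N7 and C9-N8 break, and N8-N7 rises to a triple bond in `N#N`. C3-C4 rises to a double bond, C2-C9 rises to a double bond, and C4-C2 drops to a single bond. What remains is `C=C/C(Cl)=C/C`, still carrying the methyl group and the chlorine on its chain.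

Those are the bond changes a chemist can draw with a pencil. What the drawing leaves open is a number. How high is the barrier on the way to these two products? How far does that number differ from one level of theory to another, on the same structures? And what does each level give for the energy of the whole step?

The saddle point and the minima on both sides were optimised at B3LYP-D3(BJ)/def2-SVP in the gas phase, and every other level here is a single point on those structures. Energies are given in electronic energy at B3LYP-D3(BJ)/def2-SVP in the gas phase, unless something else is named, and a barrier is counted from the reactant at its lowest located minimum. In the calculation, the ring has to pass over a barrier of 8.3 kcal/mol in electronic energy above the reactant at its lowest located minimum at B3LYP-D3(BJ)/def2-SVP in the gas phase.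

A change of basis set alone, on the same structures, gives a barrier of 7.9 kcal/mol in electronic energy above the reactant at its lowest located minimum at B3LYP-D3(BJ)/6-31G(d)//B3LYP-D3(BJ)/def2-SVP in the gas phase. Next in the series stands a barrier of 10.1 kcal/mol in electronic energy above the reactant at its lowest located minimum at M06-2X/6-311+G(d,p)//B3LYP-D3(BJ)/def2-SVP in the gas phase. The single point after that brings a barrier of 10.6 kcal/mol in electronic energy above the reactant at its lowest located minimum at PBE0-D3(BJ)/def2-TZVP//B3LYP-D3(BJ)/def2-SVP in the gas phase. The final pair, one basis set after the other, comes out as a barrier of 12.1 kcal/mol in electronic energy above the reactant at its lowest located minimum at ωB97X-D/6-311+G(d,p)//B3LYP-D3(BJ)/def2-SVP in the gas phase and then a barrier of 12.2 kcal/mol in electronic energy above the reactant at its lowest located minimum at ωB97X-D/def2-TZVP//B3LYP-D3(BJ)/def2-SVP in the gas phase.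

Now the energy of the whole step, from the ring to the diene and dinitrogen kept apart. The geometry's own level assigns the step a -33.9 kcal/mol reaction energy in electronic energy between the separate, relaxed molecules of the two sides at B3LYP-D3(BJ)/def2-SVP in the gas phase. Taking the single points in the same order, the step has a -31.7 kcal/mol reaction energy in electronic energy between the separate, relaxed molecules of the two sides at B3LYP-D3(BJ)/6-31G(d)//B3LYP-D3(BJ)/def2-SVP in the gas phase, then a -37.8 kcal/mol reaction energy in electronic energy between the separate, relaxed molecules of the two sides at M06-2X/6-311+G(d,p)//B3LYP-D3(BJ)/def2-SVP in the gas phase. The next pair of single points gives a -30.2 kcal/mol reaction energy in electronic energy between the separate, relaxed molecules of the two sides at PBE0-D3(BJ)/def2-TZVP//B3LYP-D3(BJ)/def2-SVP in the gas phase and a -35.0 kcal/mol reaction energy in electronic energy between the separate, relaxed molecules of the two sides at ωB97X-D/6-311+G(d,p)//B3LYP-D3(BJ)/def2-SVP in the gas phase. The closing single point gives a -36.5 kcal/mol reaction energy in electronic energy between the separate, relaxed molecules of the two sides at ωB97X-D/def2-TZVP//B3LYP-D3(BJ)/def2-SVP in the gas phase.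

That leaves the gap between each single point and the barrier at the geometry's own level. How far apart are they, level by level? Taking the change of basis set again, going from B3LYP-D3(BJ)/def2-SVP to B3LYP-D3(BJ)/6-31G(d)//B3LYP-D3(BJ)/def2-SVP, in electronic energy in the gas phase, moves the barrier, counted from the reactant at its lowest located minimum, by 0.3 kcal/mol, which counts as about the same. For the next single point, going from B3LYP-D3(BJ)/def2-SVP to M06-2X/6-311+G(d,p)//B3LYP-D3(BJ)/def2-SVP, in electronic energy in the gas phase, raises the barrier, counted from the reactant at its lowest located minimum, by 1.8 kcal/mol. After that one, going from B3LYP-D3(BJ)/def2-SVP to PBE0-D3(BJ)/def2-TZVP//B3LYP-D3(BJ)/def2-SVP, in electronic energy in the gas phase, raises the barrier, counted from the reactant at its lowest located minimum, by 2.3 kcal/mol. For the final pair, going from B3LYP-D3(BJ)/def2-SVP to ωB97X-D/6-311+G(d,p)//B3LYP-D3(BJ)/def2-SVP, in electronic energy in the gas phase, raises the barrier, counted from the reactant at its lowest located minimum, by 3.9 kcal/mol. With the second basis set of that pair, going from B3LYP-D3(BJ)/def2-SVP to ωB97X-D/def2-TZVP//B3LYP-D3(BJ)/def2-SVP, in electronic energy in the gas phase, raises the barrier, counted from the reactant at its lowest located minimum, by 4.0 kcal/mol.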